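Read off the drawing, the reactant `[CH:4]#[C:5][C@@H:7]1[C@H:3]([CH3:1])[C@@H]1C` is a cyclopropane whose three ring carbons each carry one substituent. C7 bears the ethynyl group, made of C5 and the terminal carbon C4. C3 bears the methyl group C1, from which H1 is taken. The remaining ring carbon bears a second methyl group that takes no part in the bond changes. With labels the step is `C[C@@H]1[C@H:7]([C:5]#[CH:4])[C@@H:3]1[CH3:1]>>C[C@H]([CH:7]=[C:5]=[CH2:4])[CH:3]=[CH2:1]`. Three bonds are made or lost as drawn: C4-H1 forms, C1-H1 breaks, and the ring bond C3-C7 breaks. Around them, C3-C1 rises to a double bond, C7-C5 rises to a double bond, and C5-C4 drops to a double bond, so the product `[CH2:4]=[C:5]=[CH:7][C@@H](C)[CH:3]=[CH2:1]` holds a terminal alkene and an allene on one carbon chain. The reacting atoms H1, C1, C3, C7, C5 and C4 close a ring of six at the transition state.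

What would one expect from these structures alone? The forecaster reasoned that a hydrogen shift coupled to ring opening within a cyclic array of six atoms should pass through a single transition state, without an intermediate shoulder. It reasoned that fragmentations of this type would be costly in open chains, and that opening the three-membered ring and the overlap of its bent bond with the alkyne should reduce the cost here. The forecaster thought the bent ring bond to be the component most easily perturbed. It therefore expected C3-C7 to be elongated while the hydrogen would be only partway to C4, and the hydrogen transfer should then be completed afterwards. In the forecaster's view the transition state should sit midway in geometry.

Two conventions are needed to follow the path: energies are given in electronic energy at B3LYP-D3(BJ)/def2-SVP in the gas phase, unless something else is named, and a barrier is counted from the minimum at the reactant end of the path, and by bond order is meant the Wiberg bond order in the IAO basis.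

At the reactant end of the stretch, the things to look at are the distance from H1 to the alkyne terminus and the state of the ring bond: at 3% of the stretch of the path in which the bonds change the electronic energy at B3LYP-D3(BJ)/def2-SVP in the gas phase is 13.8 kcal/mol above the minimum at the reactant end of the path, with C4-H1 at 2.07 Å (bond order 0.04), C1-H1 at 1.10 Å (0.92), C3-C7 at 1.64 Å (0.84). The next place of interest is the top of the profile, where the hydrogen stands between its two carbons. As to its location, the transition state comes at 55% of the stretch of the path in which the bonds change. There the three bonds can be inspected side by side: at 55% of the stretch of the path in which the bonds change the electronic energy at B3LYP-D3(BJ)/def2-SVP in the gas phase is 36.6 kcal/mol above the minimum at the reactant end of the path, with C4-H1 at 1.43 Å (bond order 0.41), C1-H1 at 1.37 Å (0.50), C3-C7 at 1.99 Å (0.42). For the two bonds to the hydrogen, C1-H1 and C4-H1 are about equally far along at the transition state.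

The midpoints of the individual changes give a further view of the sequence. For the hydrogen, C1-H1 reaches half of its change at 56% of the stretch of the path in which the bonds change, and C4-H1 reaches half of its change at 57% of that stretch. For the ring bond, C3-C7 reaches half of its change at 53% of that stretch. On the sequence, the blind forecast that C3-C7 would change before C4-H1 along the path stays open: the calculation does not settle it. On the number of stages, the forecast that the path would run in one stage holds: along the path the bonds change in one stage. On the location of the saddle point, the forecast that the transition state would be central holds: judged by how far the bond changes have come, the transition state is central.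

There remains the height. The calculation gives a barrier of 36.6 kcal/mol in electronic energy above the minimum at the reactant end of the path at B3LYP-D3(BJ)/def2-SVP in the gas phase. On the same geometries, the second method gives a barrier of 42.2 kcal/mol in electronic energy above the minimum at the reactant end of the path at ωB97M-V/def2-TZVP//B3LYP-D3(BJ)/def2-SVP in the gas phase. Against the path's own value, the blind forecast of 38.0 kcal/mol for the barrier in electronic energy above the minimum at the reactant end of the path at B3LYP-D3(BJ)/def2-SVP in the gas phase came out 1.4 kcal/mol too high, which counts as a hit.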